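The ring in which the bonds change has five atoms, and the step as drawn names them: `CC(C)(C)[N+:7](=[CH2:4])[O-:1].CS[C:6]#[C:9]C>>CS[C:6]1=[C:9](C)[O:1][N:7](C(C)(C)C)[CH2:4]1`. The step drawn here, read from left to right, is a 1,3-dipolar cycloaddition of a nitrone to an alkyne. On the left, C4 is a methylene end joined by a double bond to N7, N7 carries the tert-butyl group and a formal positive charge, and O1 carries a formal negative charge. In the partner, a triple bond links C6, which bears the methylthio group, to C9, which bears a methyl group. Two bonds form, C4-C6 and O1-C9, and the ring of O1, N7, C4, C6 and C9 closes. C4-N7 drops to a single bond, and C6-C9 stands as a double bond on the right.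

One saddle point lies between these two ends. How high is it, and above what? From which starting point is the height counted, and how does the number move when the level or the medium changes on the same geometries?

Any height needs a stated frame, and here energies are given in electronic energy at ωB97M-V/def2-TZVP//B3LYP-D3(BJ)/def2-SVP in the gas phase and a barrier is counted from the separated molecules, unless something else is named. Within that frame the saddle point stands at a 10.4 kcal/mol barrier at ωB97M-V/def2-TZVP//B3LYP-D3(BJ)/def2-SVP in the gas phase, in electronic energy, above the separated molecules.

The two partners also meet in a complex, a minimum at the reactant end of the path, and that minimum is a starting point of its own. From there the calculation finds a 17.2 kcal/mol barrier at ωB97M-V/def2-TZVP//B3LYP-D3(BJ)/def2-SVP in the gas phase, in electronic energy, above the complex of the two partners. How far apart do the two zeros lie at the level of the geometries? Counted from the complex of the two partners the barrier in electronic energy at B3LYP-D3(BJ)/def2-SVP in the gas phase is 9.5 kcal/mol higher than counted from the separated molecules. One caution: in a basis of this size each partner borrows the other's basis functions once the two are close, which lowers the complex and the transition state by a few kcal/mol against the separated molecules (basis-set superposition).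

Now the level changes and the structures stay as they are. What does each level give? With the saddle point and the minima on both sides kept as optimised at B3LYP-D3(BJ)/def2-SVP, the barrier in electronic energy above the separated molecules in the gas phase comes to 5.8 kcal/mol at B3LYP-D3(BJ)/def2-SVP, 5.2 kcal/mol at B3LYP-D3(BJ)/6-31G(d), 10.0 kcal/mol at M06-2X/6-311+G(d,p), 11.3 kcal/mol at ωB97X-D/6-311+G(d,p) and 10.4 kcal/mol at ωB97M-V/def2-TZVP. Each shift is counted against the level of the geometries. Within the same functional, going from B3LYP-D3(BJ)/def2-SVP to B3LYP-D3(BJ)/6-31G(d)//B3LYP-D3(BJ)/def2-SVP, in electronic energy in the gas phase, moves the barrier, counted from the separated molecules, by 0.6 kcal/mol: the two values count as about the same. With a change of functional as well, going from B3LYP-D3(BJ)/def2-SVP to M06-2X/6-311+G(d,p)//B3LYP-D3(BJ)/def2-SVP, in electronic energy in the gas phase, raises the barrier, counted from the separated molecules, by 4.2 kcal/mol. In the third comparison, going from B3LYP-D3(BJ)/def2-SVP to ωB97X-D/6-311+G(d,p)//B3LYP-D3(BJ)/def2-SVP, in electronic energy in the gas phase, raises the barrier, counted from the separated molecules, by 5.5 kcal/mol.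

The medium comes last, with two continuum models for each of two solvents. For the first solvent, at B3LYP-D3(BJ)/def2-SVP, in electronic energy, a conductor-like polarizable continuum model of acetonitrile in place of the gas phase raises the barrier, counted from the separated molecules, by 3.8 kcal/mol, and at B3LYP-D3(BJ)/def2-SVP, in electronic energy, the SMD (solvation model based on density) continuum model of acetonitrile in place of the gas phase raises the barrier, counted from the separated molecules, by 3.0 kcal/mol. For the second, at B3LYP-D3(BJ)/def2-SVP, in electronic energy, a conductor-like polarizable continuum model of toluene in place of the gas phase raises the barrier, counted from the separated molecules, by 2.0 kcal/mol, and at B3LYP-D3(BJ)/def2-SVP, in electronic energy, the SMD (solvation model based on density) continuum model of toluene in place of the gas phase raises the barrier, counted from the separated molecules, by 1.8 kcal/mol.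

The path ends at the closed ring of `CSC1=C(C)ON(C(C)(C)C)C1`. The step has a -41.2 kcal/mol reaction energy at B3LYP-D3(BJ)/def2-SVP in the gas phase, in electronic energy, between the minima at the two ends of the path. It also shows a -45.2 kcal/mol reaction energy at ωB97M-V/def2-TZVP//B3LYP-D3(BJ)/def2-SVP in the gas phase, in electronic energy, between the minima at the two ends of the path.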